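The bonds that must form in `Brc1ccc([C:1]#[N+:8][CH2-:2])cc1.FC(F)(F)[C:9]#[N:4]>>FC(F)(F)[C:9]1=[N:4][CH2:2][N:8]=[C:1]1c1ccc(Br)cc1` are C1-C9 and C2-N4, and the drawing breaks none outright.

The step drawn here, read from left to right, is a 1,3-dipolar cycloaddition of a nitrile ylide to a cyano group.

Partner A is `[CH2-:2][N+:8]#[C:1]c1ccc(Br)cc1`, which bears C1, C2 and N8, and partner B is `[N:4]#[C:9]C(F)(F)F`, which bears N4 and C9.

C1 carries the bromophenyl ring and C9 the trifluoromethyl group, while C2 is a methylene end. C9-N4 and C1-N8 are drawn triple on the left and double on the right. The product is drawn with a five-membered ring.

How long are the two new bonds at the saddle point? The optimised structure has C1-C9 at 2.27 Å and C2-N4 at 2.52 Å at the transition state, set against C1-C9 at 1.50 Å at the product end of the path and C2-N4 at 1.45 Å. Bond orders tell how far each has come; here charges are IAO charges and bond orders are Wiberg bond orders in the IAO basis, at B3LYP-D3(BJ)/def2-SVP. In the calculation, C1-C9 has made 22% of its change in bond order at the transition state, and C2-N4 has made 14% of its change in bond order. On average the two forming bonds stand at 18% of their change in bond order. The cyano bond of partner B and the bond from the methylene end of partner A appear as C9-N4 with a bond order of 2.63 and C2-N8 with a bond order of 1.60. Where does this place the saddle point between reactant and product? The transition state is early, and the path runs in one stage.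

Which partner supplies electrons to the new bonds? Partner A has given up 0.23 e of charge at the transition state, and partner B has taken up 0.23 e of charge at the transition state.

The energies come next, and unless something else is named, barriers are counted from the complex of the two partners and given in electronic energy, in the gas phase, at M06-2X/def2-TZVP//B3LYP-D3(BJ)/def2-SVP. What does it cost to bend each partner into shape? The electronic distortion energy of partner A at B3LYP-D3(BJ)/def2-SVP in the gas phase, 7.4 kcal/mol, and that of partner B, 7.9 kcal/mol, are about the same. Beside these costs stands an electronic interaction energy of -20.7 kcal/mol between the two distorted partners at the transition state at B3LYP-D3(BJ)/def2-SVP in the gas phase.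

How high is the barrier? The calculation gives a 4.1 kcal/mol barrier above the complex of the two partners, in electronic energy at M06-2X/def2-TZVP//B3LYP-D3(BJ)/def2-SVP in the gas phase. Where does the step end? The ring closure comes out with a -64.2 kcal/mol reaction energy between the minima at the two ends of the path, in electronic energy at M06-2X/def2-TZVP//B3LYP-D3(BJ)/def2-SVP in the gas phase.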